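`c1cc(-[c:4]2nc[cH:7][n:6][n:5]2)co1.Clc1ccc([C:1]#[CH:2])cc1`

Let me start with the drawing. In the first molecule a six-membered ring holds three nitrogens. C4 carries a furan ring and is bonded to N5. C7 carries a hydrogen and is bonded to N6. N5 and N6 are neighbours. In the second molecule C1 carries a chlorophenyl ring, C2 carries a hydrogen, and a triple bond joins them. The step as drawn is `c1cc(-[c:4]2nc[cH:7][n:6][n:5]2)co1.Clc1ccc([C:1]#[CH:2])cc1>>Clc1ccc(-[c:1]2[c:4](-c3ccoc3)nc[cH:7][cH:2]2)cc1.[N:5]#[N:6]`.

The step drawn here, read from left to right, is a Diels-Alder reaction of a triazine or pyridazine with an alkyne in which dinitrogen leaves in the same kinetic step. From the saddle point the path followed at this level leads down to the aromatic ring and dinitrogen and passes the bicyclic adduct's geometry without stopping at a minimum.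

Now I read the bonds. C7-C2 forms and C4-C1 forms. C7-N6 breaks and N5-C4 breaks. N5 and N6 leave as dinitrogen. The product ring holds one nitrogen, with the furan ring on C4 and the chlorophenyl ring on C1.

This path has one saddle point. How many numbers can I quote for its barrier? Which kind of energy do I use? From which zero do I count?

I fix the convention now: here the level is ωB97M-V/def2-TZVP//B3LYP-D3(BJ)/def2-SVP in the gas phase, energies are told in electronic energy and a barrier is measured from the separated molecules, save where something else is named. I begin with electronic energy, and I write down a barrier that comes to 23.3 kcal/mol in electronic energy above the separated molecules at ωB97M-V/def2-TZVP//B3LYP-D3(BJ)/def2-SVP in the gas phase. Zero-point energy is the next term, and I note a barrier that comes to 23.9 kcal/mol in electronic energy with zero-point energy above the separated molecules at ωB97M-V/def2-TZVP//B3LYP-D3(BJ)/def2-SVP in the gas phase. With enthalpy I write a barrier that comes to 23.4 kcal/mol in enthalpy above the separated molecules at ωB97M-V/def2-TZVP//B3LYP-D3(BJ)/def2-SVP in the gas phase.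

The free energy of activation is the difference in free energy between the saddle point and the starting state, the quantity that enters the rate constant. In the harmonic treatment I reach a barrier that comes to 37.7 kcal/mol in free energy (harmonic, 1 atm) above the separated molecules at ωB97M-V/def2-TZVP//B3LYP-D3(BJ)/def2-SVP in the gas phase. Next I change the treatment of the low modes, and I have a barrier that comes to 38.4 kcal/mol in free energy (low modes after Grimme, 1 atm) above the separated molecules at ωB97M-V/def2-TZVP//B3LYP-D3(BJ)/def2-SVP in the gas phase. The standard state is the last switch. For the harmonic treatment it brings a barrier that comes to 35.8 kcal/mol in free energy (harmonic, 1 M) above the separated molecules at ωB97M-V/def2-TZVP//B3LYP-D3(BJ)/def2-SVP in the gas phase. For the low modes after Grimme I arrive at a barrier that comes to 36.5 kcal/mol in free energy (low modes after Grimme, 1 M) above the separated molecules at ωB97M-V/def2-TZVP//B3LYP-D3(BJ)/def2-SVP in the gas phase.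

That settles the kind of energy. Now the zero. The count can also start at the complex of the two partners. How high is the saddle point from there? I take a barrier that comes to 31.3 kcal/mol in electronic energy above the complex of the two partners at ωB97M-V/def2-TZVP//B3LYP-D3(BJ)/def2-SVP in the gas phase. In free energy, the same zero carries a barrier that comes to 33.2 kcal/mol in free energy (low modes after Grimme, 1 atm) above the complex of the two partners at ωB97M-V/def2-TZVP//B3LYP-D3(BJ)/def2-SVP in the gas phase.

How far apart do the two zeros lie? Counted from the complex of the two partners the barrier in electronic energy at B3LYP-D3(BJ)/def2-SVP in the gas phase is 10.6 kcal/mol higher than counted from the separated molecules. One caution: in a basis of this size each partner borrows the other's basis functions once the two are close, which lowers the complex and the transition state by a few kcal/mol against the separated molecules (basis-set superposition).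

Where does the step lead? The path ends with a -86.5 kcal/mol reaction energy in electronic energy between the minima at the two ends of the path at B3LYP-D3(BJ)/def2-SVP in the gas phase. The path also gives a -91.5 kcal/mol reaction energy in electronic energy between the minima at the two ends of the path at ωB97M-V/def2-TZVP//B3LYP-D3(BJ)/def2-SVP in the gas phase.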